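In `CCCc1ccc(/[N:6]=[CH:9]/[C:3](C)=[N+:5]=[N-:8])cc1>>CCCc1ccc(-[n:6]2[cH:9][c:3](C)[n:5][n:8]2)cc1` the groups beside the reacting atoms can be read from the drawing: N6 carries a phenyl ring with a propyl chain in the para position, and C3 carries a methyl group. The step drawn here, read from left to right, is a ring closure of an alpha-diazoimine to a 1,2,3-triazole. The reactant `CCCc1ccc(/[N:6]=[CH:9]/[C:3](C)=[N+:5]=[N-:8])cc1` holds an open chain of five atoms, N6, C9, C3, N5 and N8, attached to the phenyl ring through N6. N6 is joined to C9 by a double bond, and this imine carbon bears one hydrogen. C9 is linked by a single bond to C3, the carbon of the diazo group. From C3 the chain continues through N5, which carries a formal positive charge, to the terminal N8, which carries a formal negative charge. The two ends of the chain, N6 and N8, are unbonded in the reactant. One bond forms as drawn: N6-N8, between the imine nitrogen and the terminal diazo nitrogen. With the product written in alternating single and double bonds, N6-C9 and C3-N5 drop to single bonds and C9-C3 rises to a double bond. The product `CCCc1ccc(-[n:6]2[cH:9][c:3](C)[n:5][n:8]2)cc1` is a neutral molecule with a new five-membered ring: N6 now bears the aryl group, C9 its hydrogen, C3 its methyl group, and N5 and N8 no substituent and no formal charge. In this class one molecule passes through the saddle point; its barriers here are measured from the minimum at the reactant end of the path, at B3LYP-D3(BJ)/def2-SVP, gas phase, on that level's own geometries and harmonic frequencies. Vibrations keep half a quantum each even at absolute zero: the zero-point energy; its change on the way to the saddle point goes into the barrier. This step has an electronic barrier of 6.6 kcal/mol; with zero-point energy it stands at 6.4 kcal/mol: a correction of -0.2 kcal/mol. In the 38 steps counted for this class the median correction is -0.2 kcal/mol, four in five from -0.3 kcal/mol to -0.1 kcal/mol; this step's correction lies inside that range. An estimate for a further step of the class: its electronic barrier with 0.2 kcal/mol taken off, give or take 0.1 kcal/mol; at least four counted steps in five bear that out. Checked on this step itself: 6.4 kcal/mol from the rule, 6.4 kcal/mol from the calculation, a distance of 0.0 kcal/mol, inside the margin.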